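The bonds that have to be made and broken all stand in the labelled reaction `C[N:3](O)[C:1](N)=O.C[CH2:7]C>>C[CH:7](C)[C:1](N)=O.C[NH:3]O`. The bonds that change in this step: a carbon-carbon bond forms, a hydrogen-nitrogen bond forms, a carbon-hydrogen bond breaks and a carbon-nitrogen bond breaks; the members of its class, steps that start from two molecules, drawn from a public data set and recomputed here, share this pattern. For the class it counts which bonds change and which of them share an atom, nothing else in the molecules; no member has more than 10 non-hydrogen atoms.

By label, C7-C1 and H7-N3 form, and C7-H7 and N3-C1 break. One molecule, `C[N:3](O)[C:1](N)=O`, is a urea with a methyl group and a hydroxyl group on one of its nitrogens. That nitrogen is N3, and as drawn it bears no hydrogen. C1 is the carbonyl carbon, set between N3 and an unsubstituted amino group, with its oxygen double-bonded. The other molecule, `C[CH2:7]C`, is propane, a plain hydrocarbon with no functional group. C7 is its middle carbon, bonded to the two methyl groups and to two hydrogens, and H7 is the one of these two taken up by N3. At the saddle point C1, N3, H7 and C7 form a ring of four atoms. The products are an amide, `C[CH:7](C)[C:1](N)=O`, in which C1 now bears C7 with its two methyl groups beside the carbonyl oxygen and the amino group, and `C[NH:3]O`, a hydroxylamine whose N3 now bears the former H7 beside its methyl and hydroxyl groups.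

Counted from the separated molecules: electronic energies, gas phase, geometries from B3LYP-D3(BJ)/def2-SVP throughout. This step's barrier is 89.9 kcal/mol at B3LYP/def2-SVP and 82.2 kcal/mol at B3LYP-D3(BJ)/def2-SVP: it moves by -7.7 kcal/mol. The class's own record, 130 steps computed alike: a median move of -6.1 kcal/mol, eight of ten from -7.7 kcal/mol to -4.8 kcal/mol: this step lies at the lower edge of that span. For a next step of this class computed alike, add the class's median to its barrier at B3LYP/def2-SVP and allow 1.6 kcal/mol either way for the barrier at B3LYP-D3(BJ)/def2-SVP: the sum lay that near in eight of ten or more of the steps counted. Left as it stands, this step's 89.9 kcal/mol at B3LYP/def2-SVP lies 7.7 kcal/mol from its barrier at B3LYP-D3(BJ)/def2-SVP; once the median is added the distance is 1.6 kcal/mol (the sum: 83.8 kcal/mol): within the allowance. This step is one of the 130 steps counted.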